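Bonds to break, reading `COC(=O)[C@:3]12C[C@@H](c3nccs3)[C@H:8]([CH:7]=[CH:1]1)[O:5][C:2]2=O>>COC(=O)[C:3]1=[CH:1][CH:7]=[CH:8][C@H](c2nccs2)C1.O=[C:2]=[O:5]`: C3-C2 and C8-O5. Nothing new joins two atoms that were apart on the left. C3 is the ring carbon with the ester group, C2 is the lactone carbonyl carbon, and O5 ties C2 to C8, so C2 and O5 form a bridge across the six-membered carbon ring. Cut both ends of that bridge and C2 leaves with its two oxygens as `O=C=O`, while the ring stays as `COC(=O)C1=CC=C[C@H](c2nccs2)C1`. The step drawn here, read from left to right, is a retro-Diels-Alder loss of carbon dioxide from the bicyclic adduct of a 2-pyrone and an alkene.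

The drawing also demands changes among the remaining bonds. C3-C1 rises to a double bond and C7-C8 rises to a double bond, while C1-C7, the one carbon-carbon double bond of the bicycle's ring, drops to a single bond. O5-C2 rises to a double bond in the departing fragment. The new ring carries its two double bonds joined through C1-C7, with the ester group on C3 and the thiazolyl group on the saturated carbon next to C8. The saddle point has an s-cis shape: the carbonyl group on C3 has its oxygen on the same side of its bond to C3 as the forming double bond C3-C1.

Open points for later me: how high is the saddle point above the adduct? How far does that height move when the energy method changes on the same structures? And where does the step end?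

Convention for all of this: unless something else is named, an energy here is an electronic energy at ωB97M-V/def2-TZVP on geometries from B3LYP-D3(BJ)/def2-SVP in the gas phase, and a barrier is counted from the reactant at its lowest located minimum. On that footing the adduct faces a barrier in electronic energy above the reactant at its lowest located minimum at ωB97M-V/def2-TZVP//B3LYP-D3(BJ)/def2-SVP in the gas phase that comes to 37.8 kcal/mol.

Now hold the structures and swap the energy method. Keeping the structures of the saddle point and of the minima on both sides as B3LYP-D3(BJ)/def2-SVP gave them, the barrier in electronic energy above the reactant at its lowest located minimum in the gas phase is 30.5 kcal/mol at B3LYP-D3(BJ)/def2-SVP, 31.0 kcal/mol at B3LYP/6-31G(d), 29.0 kcal/mol at B3LYP-D3(BJ)/def2-TZVP, 38.1 kcal/mol at M06-2X/def2-TZVP and 37.8 kcal/mol at ωB97M-V/def2-TZVP.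

Next, each shift against the level that supplied the geometries. Going from B3LYP-D3(BJ)/def2-SVP to B3LYP/6-31G(d)//B3LYP-D3(BJ)/def2-SVP, in electronic energy in the gas phase, moves the barrier, counted from the reactant at its lowest located minimum, by 0.5 kcal/mol, which counts as about the same. Then, going from B3LYP-D3(BJ)/def2-SVP to B3LYP-D3(BJ)/def2-TZVP//B3LYP-D3(BJ)/def2-SVP, in electronic energy in the gas phase, lowers the barrier, counted from the reactant at its lowest located minimum, by 1.5 kcal/mol. And going from B3LYP-D3(BJ)/def2-SVP to M06-2X/def2-TZVP//B3LYP-D3(BJ)/def2-SVP, in electronic energy in the gas phase, raises the barrier, counted from the reactant at its lowest located minimum, by 7.6 kcal/mol.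

Where does the step end? The step shows a reaction energy of -17.5 kcal/mol in electronic energy between the minima at the two ends of the path at B3LYP-D3(BJ)/def2-SVP in the gas phase. It also shows a reaction energy of -13.1 kcal/mol in electronic energy between the minima at the two ends of the path at ωB97M-V/def2-TZVP//B3LYP-D3(BJ)/def2-SVP in the gas phase.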